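Two paths leave one four-membered ring: `O=[C:8]1[CH:5]=[C:4](c2ncco2)[C@H:3]1Cl` on one path, and its mirror image `O=[C:8]1[CH:5]=[C:4](c2ncco2)[C@@H:3]1Cl` on the other. The hand drawn for each is arbitrary, since either enantiomer can take either path. Read the ring off the drawing. C8 carries the carbonyl oxygen. C5 bears a hydrogen and is double-bonded to C4. C4 carries the oxazole ring. C3, bonded to C8, carries a hydrogen and the chlorine.

The E-alkene path runs `O=[C:8]1[CH:5]=[C:4](c2ncco2)[C@H:3]1Cl>>O=[C:8]=[CH:5]/[C:4](c1ncco1)=[CH:3]\Cl`, and the Z-alkene path runs `O=[C:8]1[CH:5]=[C:4](c2ncco2)[C@@H:3]1Cl>>O=[C:8]=[CH:5]/[C:4](c1ncco1)=[CH:3]/Cl`.

The list of changes is the same on both. C8-C3 breaks and the ring opens. C8-C5 rises to a double bond. C4-C3 rises to a double bond. C5-C4 drops to a single bond. The oxazole ring stays on C4, and its own bonds stand outside the list. C8 ends as the middle carbon of the ketene unit, and C3 ends as an alkene carbon that still holds its chlorine.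

What separates the paths, then, is the arrangement across the new double bond: the product is the E-alkene `O=[C:8]=[CH:5]/[C:4](=[CH:3]\Cl)c1ncco1` on one path and the Z-alkene `O=[C:8]=[CH:5]/[C:4](=[CH:3]/Cl)c1ncco1` on the other. The names tell us what is made. They carry no distance, no charge and no energy, and a sceptic has to ask for each of these in turn. What charge sits on C8 at each saddle point? Where along each path does the saddle point stand? How high is each barrier? And if there is a gap between the barriers, in what do the two transition states differ?

A charge needs a definition before it can be read: the charges are IAO charges and the bond orders are of Wiberg's kind, in the IAO basis, at B3LYP-D3(BJ)/def2-SVP.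

Take one path up to its saddle point, where the optimised structure carries a charge of 0.41 e on C8 at the E-alkene transition state. The other path, followed in the same way, brings a charge of 0.39 e on C8 at the Z-alkene transition state. Where do these two structures stand between the ring and the open chain? In the calculation, the transition state is central in both paths.

The heights come next, and a height needs a convention. Unless something else is named, an energy here is an electronic energy at ωB97M-V/def2-TZVP on geometries from B3LYP-D3(BJ)/def2-SVP in the gas phase, and a barrier is counted from the reactant at its lowest located minimum. With that settled, the question of the fork can be put in figures: going from the E-alkene path to the Z-alkene path lowers the barrier in electronic energy above the reactant at its lowest located minimum at ωB97M-V/def2-TZVP//B3LYP-D3(BJ)/def2-SVP in the gas phase by 8.4 kcal/mol, from 34.4 kcal/mol to 26.0 kcal/mol. For the two routes out of the ring, the Z-alkene path is favoured over the E-alkene path, of the paths computed.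

An energy gap is a number; the structures behind it are a separate question, and it has to be asked one atom at a time. Start with the breaking bond: C8-C3 at the E-alkene transition state, 2.15 Å, is longer than that bond at the Z-alkene transition state, 2.11 Å. Now the carbon that holds the chlorine: the charge on C3 at the E-alkene transition state, -0.24 e, and that at the Z-alkene transition state, -0.24 e, are about the same.

The far side of each barrier still has to be read. Does opening the ring release energy on both paths, or on one? In the calculation, the reaction energy in electronic energy between the separate, relaxed molecules of the two sides at ωB97M-V/def2-TZVP//B3LYP-D3(BJ)/def2-SVP in the gas phase on the E-alkene path, -4.5 kcal/mol, is lower than that on the Z-alkene path, 1.3 kcal/mol.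

One check remains. How do the two barriers look at the level that supplied the geometries, and how do they stand beside the figures above? The barrier in electronic energy above the reactant at its lowest located minimum at B3LYP-D3(BJ)/def2-SVP in the gas phase on the E-alkene path, 31.4 kcal/mol, is higher than that on the Z-alkene path, 22.7 kcal/mol.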